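Let us start with what stands on the board. On the left we have the nitrile ylide `[CH:4]#[N+:8][CH2-:5]`. C4 carries one hydrogen and a triple bond to N8, N8 holds the formal positive charge, and C5 is a methylene end with the formal negative charge. Beside it stands the alkene `CC(C)O[C:6]1=[CH:7]CCC1`. Its ring has five carbons. C6 carries the isopropoxy group through its oxygen, and C7 carries one hydrogen.

We write the whole change as `[CH:4]#[N+:8][CH2-:5].CC(C)O[C:6]1=[CH:7]CCC1>>CC(C)O[C@:6]12CCC[C@H:7]1[CH2:5][N:8]=[CH:4]2`. Two bonds form, C4-C6 and C5-C7, while C4-N8 drops to a double bond and C6-C7 drops to a single bond. The step drawn here, read from left to right, is a 1,3-dipolar cycloaddition of a nitrile ylide to an alkene.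

How high is the saddle point on this path? In which kind of energy do we quote it, and from which starting point do we count? We begin with a convention: unless the sentence names something else, read every energy as electronic energy at ωB97M-V/def2-TZVP on geometries from B3LYP-D3(BJ)/def2-SVP in the gas phase and every barrier as measured from the separated molecules. On that footing, the calculation places the saddle point at a 12.5 kcal/mol barrier above the separated molecules, in electronic energy at ωB97M-V/def2-TZVP//B3LYP-D3(BJ)/def2-SVP in the gas phase.

Now we go through the kinds of energy, one at a time. Zero-point energy comes in with a 13.7 kcal/mol barrier above the separated molecules, in electronic energy with zero-point energy at ωB97M-V/def2-TZVP//B3LYP-D3(BJ)/def2-SVP in the gas phase.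

The enthalpy of activation is the enthalpy difference between the transition state and the reactants: the electronic energy difference plus the zero-point and thermal corrections and the pressure-volume term. For this step we write a 13.1 kcal/mol barrier above the separated molecules, in enthalpy at ωB97M-V/def2-TZVP//B3LYP-D3(BJ)/def2-SVP in the gas phase.

Free energy is next, and here the barrier, counted from the separated molecules, rises by 13.1 kcal/mol when free energy (harmonic, 1 atm) takes the place of electronic energy at B3LYP-D3(BJ)/def2-SVP in the gas phase. The value itself is a 25.6 kcal/mol barrier above the separated molecules, in free energy (harmonic, 1 atm) at ωB97M-V/def2-TZVP//B3LYP-D3(BJ)/def2-SVP in the gas phase.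

What happens when we treat the low vibrational modes separately? That treatment gives a 26.1 kcal/mol barrier above the separated molecules, in free energy (low modes after Grimme, 1 atm) at ωB97M-V/def2-TZVP//B3LYP-D3(BJ)/def2-SVP in the gas phase.

And the standard state? With the low modes treated the same way, we reach a 24.2 kcal/mol barrier above the separated molecules, in free energy (low modes after Grimme, 1 M) at ωB97M-V/def2-TZVP//B3LYP-D3(BJ)/def2-SVP in the gas phase. The harmonic treatment stands at a 23.7 kcal/mol barrier above the separated molecules, in free energy (harmonic, 1 M) at ωB97M-V/def2-TZVP//B3LYP-D3(BJ)/def2-SVP in the gas phase.

Now the starting point of the count. How far apart do the two zeros lie? Counted from the complex of the two partners the barrier in electronic energy at B3LYP-D3(BJ)/def2-SVP in the gas phase is 6.4 kcal/mol higher than counted from the separated molecules. One caution: in a basis of this size each partner borrows the other's basis functions once the two are close, which lowers the complex and the transition state by a few kcal/mol against the separated molecules (basis-set superposition).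

And what is the barrier from the complex itself? We read off a 17.4 kcal/mol barrier above the complex of the two partners, in electronic energy at ωB97M-V/def2-TZVP//B3LYP-D3(BJ)/def2-SVP in the gas phase. On that same zero, the free-energy count has a 19.3 kcal/mol barrier above the complex of the two partners, in free energy (low modes after Grimme, 1 atm) at ωB97M-V/def2-TZVP//B3LYP-D3(BJ)/def2-SVP in the gas phase.

Where does the step lead? The path has a reaction energy of -59.2 kcal/mol between the minima at the two ends of the path, in electronic energy at B3LYP-D3(BJ)/def2-SVP in the gas phase. We also have a reaction energy of -67.6 kcal/mol between the minima at the two ends of the path, in electronic energy at ωB97M-V/def2-TZVP//B3LYP-D3(BJ)/def2-SVP in the gas phase.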